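`C[CH:6]=[C:4]=O.CC(C)(C)[CH:2]=[O:7]`

The question is which bonds change between which atoms when a ketene meets an aldehyde, and how high the barrier of that step stands. On the ketene, a methyl group and a hydrogen sit on C6, and its neighbour C4 carries an oxygen that has no label and bears no hydrogen. On the aldehyde, a tert-butyl group and a hydrogen sit on the carbonyl carbon C2, whose double bond runs to O7. The reaction as drawn is `C[CH:6]=[C:4]=O.CC(C)(C)[CH:2]=[O:7]>>CC(C)(C)[C@H:2]1[C@@H:6](C)[C:4](=O)[O:7]1`. The step drawn here, read from left to right, is a [2+2] cycloaddition of a ketene with a carbonyl compound to a beta-lactone.

Two bonds form, and each joins an atom of the ketene to an atom of the aldehyde. C6-C2 forms between the methyl-bearing carbon of the ketene and the carbonyl carbon of the aldehyde. C4-O7 forms between the central carbon of the ketene and the oxygen of the aldehyde. C6-C4 drops to a single bond, and C2-O7 drops to a single bond. The double bond from C4 to the unlabelled oxygen stands on both sides of the arrow. The tert-butyl group stays on C2 and the methyl group stays on C6. New in the product is a ring of four atoms, C2, C6, C4 and O7, with a carbonyl group at C4. C2, which bears the tert-butyl group, and C6, which bears the methyl group, are both drawn as stereocentres, each with one hydrogen.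

Geometries from B3LYP-D3(BJ)/def2-SVP; on them electronic energies in the gas phase, barriers from the separated molecules. Between B3LYP-D3(BJ)/def2-SVP and ωB97M-V/def2-TZVP this step's barrier moves by +3.1 kcal/mol: from 21.2 kcal/mol to 24.3 kcal/mol. The 357 steps of its class computed alike show +4.8 kcal/mol in the median for that change, eight of ten between +3.5 kcal/mol and +6.6 kcal/mol: this step lies under the lower end of that span. Add the class's median to a barrier at B3LYP-D3(BJ)/def2-SVP: in eight of ten or more of these steps the sum lay within 1.8 kcal/mol of the barrier at ωB97M-V/def2-TZVP; on a next step of the class allow for as much. Held against this step: the sum, 26.0 kcal/mol, lies 1.7 kcal/mol from the barrier at ωB97M-V/def2-TZVP, 24.3 kcal/mol: inside the allowance.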